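The forecaster thought first of how alike the two sides of this step would be: `CC(C)C[C:8](/[CH:5]=[CH:2]\[O:1][C:3](C)=O)=[O:9]>>CC(C)C/[C:8](=[CH:5]/[CH:2]=[O:1])[O:9][C:3](C)=O`.

The step drawn here, read from left to right, is a 1,5-shift of an acyl group between the two oxygens of an enol ester of a 1,3-dicarbonyl compound.

What has to move? As drawn, O9-C3 forms and O1-C3 breaks. On the left the acetyl group sits on O1 and the ketone oxygen O9 is free. On the right the acetyl group sits on O9 and O1 is the oxygen of an aldehyde. The atoms O1, C2, C5, C8 and O9 make up the chain that joins the two oxygens. C2 and C5 each carry one hydrogen, and C8 bears the isobutyl group. In the drawing C8-C5 rises to a double bond and C2-O1 rises to a double bond. O9-C8 and C5-C2 each drop to a single bond.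

How high should the climb be? The forecaster reasoned that O9 would have to act as a nucleophile toward C3. It judged C3 to be electron-poor. It thought that no full charge should develop. The forecaster reasoned that the barrier would be the price of that attack.

What should the top of the climb look like? The forecaster pictured C3 with partial bonds to both oxygens. It reasoned that two such alike ends should give a nearly symmetric transition state. It expected O1-C3 and O9-C3 to be stretched to roughly one length. It expected the position on the path to be central.

Now the calculation, and the height of the climb comes up for answer. Unless the sentence names something else, read every energy as free energy (low modes after Grimme, 1 M) at ωB97M-V/def2-TZVP on geometries from B3LYP-D3(BJ)/def2-SVP in the gas phase and every barrier as measured from the minimum at the reactant end of the path. The calculation gives a barrier of 15.1 kcal/mol in free energy (low modes after Grimme, 1 M) above the minimum at the reactant end of the path at ωB97M-V/def2-TZVP//B3LYP-D3(BJ)/def2-SVP in the gas phase. The blind forecast of 30.0 kcal/mol for the barrier in free energy (low modes after Grimme, 1 M) above the minimum at the reactant end of the path at ωB97M-V/def2-TZVP//B3LYP-D3(BJ)/def2-SVP in the gas phase proved 14.9 kcal/mol too high. The step as drawn carries a 1.7 kcal/mol reaction energy in free energy (low modes after Grimme, 1 M) between the minima at the two ends of the path at ωB97M-V/def2-TZVP//B3LYP-D3(BJ)/def2-SVP in the gas phase.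

How long are the two partial bonds? Take the breaking bond. The optimised structures have O1-C3 measuring 1.39 Å at the reactant end of the path and O1-C3 measuring 1.75 Å at the transition state. The forecast of 1.95 Å for O1-C3 proved 0.20 Å too long. For the forming bond the calculation has O9-C3 measuring 1.39 Å at the product end of the path and O9-C3 measuring 1.75 Å at the transition state. The forecast of 1.95 Å for O9-C3 proved 0.20 Å too long. O9-C3 at the transition state, 1.75 Å, and O1-C3, 1.75 Å, are about the same.

What motion carries the atoms across the top? The optimised structure has a single imaginary frequency of 397i cm-1. O9-C3 makes up 47% of the stretching of the two forming and breaking bonds in the imaginary mode, and O1-C3 makes up 53% of the stretching of the two forming and breaking bonds in the imaginary mode.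

How far have the bonds come by that point? The bond orders are of Wiberg's kind, in the IAO basis and the charges are IAO charges, at B3LYP-D3(BJ)/def2-SVP. The computed structure has an O9-C3 bond order of 0.47 at the transition state and an O1-C3 bond order of 0.47. The backbone has a C8-C5 bond order of 1.33 and a C2-O1 bond order of 1.43. Beside them stand an O9-C8 bond order of 1.41 and a C5-C2 bond order of 1.40. O9-C3 has covered 48% of the way to its product bond order, and O1-C3 has covered 53% of the way to its product bond order.

One question remains: where on the path does the top lie? Along the path the bonds change in one stage. The two forming and breaking bonds have made 50% of their change in bond order on average at the transition state, with a synchronicity of 0.96 at the transition state. The blind forecast that the transition state would be central holds: the transition state is central.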